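`C[C:6]1=[CH:10][CH2:3][S:8](=O)(=O)[CH2:9][CH:5]=[C:7]1CC#N>>C/[C:6]([CH:10]=[CH2:3])=[C:7](\CC#N)[CH:5]=[CH2:9].O=[S:8]=O`

`C[C:6]1=[CH:10][CH2:3][S:8](=O)(=O)[CH2:9][CH:5]=[C:7]1C(F)F>>C/[C:6]([CH:10]=[CH2:3])=[C:7](\C(F)F)[CH:5]=[CH2:9].O=[S:8]=O`

The pair shown is made of two reactions of a single class: each time, from left to right as drawn, a cheletropic loss of sulfur dioxide from a 2,7-dihydrothiepine 1,1-dioxide to a hexa-1,3,5-triene whose middle double bond is cis along the chain.

Single change between the two structures: the group on C7, a cyanomethyl group in the cyanomethyl member, a difluoromethyl group in the difluoromethyl member. Left-hand side, each member: one molecule, a seven-membered ring running S8, C3, C10, C6, C7, C5, C9 and back to S8. S8 carries two oxygens, and the ring has its double bonds at C10-C6 and C7-C5. Right-hand side, each member: two molecules, sulfur dioxide and an open chain running C3, C10, C6, C7, C5, C9. The bond changes are the same in both members. C3-S8 breaks and C9-S8 breaks, which opens the ring and frees S8 with its two oxygens. C3-C10 rises to a double bond, C6-C7 rises to a double bond, and C5-C9 rises to a double bond. C10-C6 drops to a single bond and C7-C5 drops to a single bond. Where the changed group sits: on C7 on both sides, directly on an atom whose bonds change, C6-C7 and C7-C5. The broken bonds are further off: C5 stands between C7 and C9, and C6 and C10 stand between C7 and C3.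

The four reaction energies are electronic energies, computed for the gas phase; lower means further towards the negative; at 1.0 kcal/mol or less apart, two reaction energies are too close to call; the four numbers rest on the structures optimised at B3LYP-D3(BJ)/def2-SVP; right-hand side less left-hand side, taken between the separate, relaxed molecules of the two sides: that is either member's reaction energy.

The reaction energies at M06-2X/def2-TZVP are 23.7 kcal/mol (the cyanomethyl member) and 25.8 kcal/mol (the difluoromethyl member): a difference of 2.1 kcal/mol, and the cyanomethyl member lies lower.

Taken at ωB97M-V/def2-TZVP, the reaction energy is 24.1 kcal/mol in the cyanomethyl member's case and 26.3 kcal/mol in the difluoromethyl member's, so that the cyanomethyl member lies 2.2 kcal/mol lower.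

The difference, the difluoromethyl member's reaction energy less the cyanomethyl member's, is what a formal exchange would cost or give: the difluoromethyl member's reaction forwards together with the cyanomethyl member's backwards.

Putting ωB97M-V/def2-TZVP in place of M06-2X/def2-TZVP shifts the cyanomethyl member's reaction energy by +0.4 kcal/mol and the difluoromethyl member's by +0.5 kcal/mol; with its sign, the difference is +2.1 kcal/mol before and +2.2 kcal/mol after the change, 0.1 kcal/mol apart.

The count for this class covers 128 pairs built from 92 reactions: the median sizes are 0.1 kcal/mol for the shift of a reaction energy and 0.2 kcal/mol for the change of a difference; in eight pairs out of ten the change stays at 0.4 kcal/mol or less; a lower member can be named at M06-2X/def2-TZVP in 71 pairs: at ωB97M-V/def2-TZVP the same member is lower in 67, the other in none, and the call is too close in 4; this pair is one of the pairs counted for the class.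

Looking ahead to the next pair of this class, no correction is applied: the difference at M06-2X/def2-TZVP is taken over at ωB97M-V/def2-TZVP, and eight times out of ten that misses by 0.4 kcal/mol or less; in 67 of the 71 ranked pairs the lower member stays the same; here the difference is no steadier than a single reaction energy, whose median shift is 0.1 kcal/mol against 0.2 kcal/mol; what is measured is the change of level, not the error of either level.

For this pair the rule is off by 0.1 kcal/mol, a miss within the 0.4 kcal/mol that covers eight pairs in ten; at M06-2X/def2-TZVP as at ωB97M-V/def2-TZVP, the lower reaction energy belongs to the cyanomethyl member.

How often such an estimate holds was counted on some computed cases of the class; for further cases it may hold less often.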